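We put the reaction on the whiteboard as drawn: `C[CH:2]1[NH:3][C:5](O)(O)[CH2:9]1>>O[C:5](O)=[NH:3].C[CH:2]=[CH2:9]`. Of the three places along the path, is the ring methylene carbon next to the diol carbon at its most negative at the transition state?

The reactant `C[CH:2]1[NH:3][C:5](O)(O)[CH2:9]1` is a four-membered ring with one nitrogen, a methyl group on one ring carbon and two hydroxyl groups on another. C5-C9 breaks and C2-N3 breaks, and the ring falls apart into `O[C:5](O)=[NH:3]` and `C[CH:2]=[CH2:9]`. In the calculation, where the path ends, the product molecules lie side by side in one complex.

In e, and in the order reactant end of the path, transition state, product end, the labelled atoms bear these IAO charges, at B3LYP-D3(BJ)/def2-SVP: C9 -0.29, -0.52, -0.31; C2 0.02, 0.07, -0.10; N3 -0.44, -0.63, -0.56; C5 0.49, 0.61, 0.52. C9 is the ring methylene carbon, bonded in the drawing to the carbon with the two hydroxyl groups and to the carbon with the methyl group, and at the transition state C9 is more negative than at the reactant end of the path, by 0.23 e, and than at the product end, by 0.21 e. C5 is the carbon that holds both hydroxyl groups and sits between the nitrogen and the methylene group; on the way to the transition state C5 has become more positive by 0.12 e: the largest such shift among the labelled atoms. Taken together, the labelled atoms bear more charge, whatever its sign, at the transition state than at either end of the path.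

Again reactant end, transition state, product end of the path: the Wiberg orders (IAO basis, at B3LYP-D3(BJ)/def2-SVP) of the bonds that change: C5-C9 0.95, 0.32, 0.00; C2-N3 0.98, 0.39, 0.00; C2-C9 0.98, 1.26, 1.93; C5-N3 1.00, 1.22, 1.78. The transition state has a single imaginary frequency of 1113i cm-1; of the stretching of the two breaking bonds in that mode C5-C9 makes up the largest share, 63%. Reactant end of the path, transition state, product end: in that order, the sum of the Wiberg orders of the changing bonds that end at one atom: C9 (C5-C9 and C2-C9): 1.93, 1.58, 1.93, the transition state's the lowest of the three; C5 (C5-C9 and C5-N3): 1.95, 1.54, 1.78, the transition state's the lowest of the three. Lowest at the transition state, by 0.10 or more against both ends, in 95, neither lowest nor highest by that much in 5, highest in 0: that is how the sum of the orders of an atom's changing bonds stands in every 100 labelled atoms, in the steps computed for this set as this one was, that have two or more such bonds and are more negative at the transition state than at either end of the path; C9 is among the 95 with the lowest sum at the transition state. For the opening of the four-membered ring into the imine of carbonic acid and propene we arrive at a 66.8 kcal/mol barrier in electronic energy above the minimum at the reactant end of the path at ωB97M-V/def2-TZVP//B3LYP-D3(BJ)/def2-SVP in the gas phase.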